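The forecaster thought of two reluctant reactants at first sight, a furan ring and an aldehyde. The step as drawn is `CS[c:7]1o[cH:2][cH:5][cH:1]1.FC(F)C[CH:8]=[O:4]>>CS[C@@:7]12O[C@@H:2]([CH:5]=[CH:1]1)[O:4][C@@H:8]2CC(F)F`. As drawn, from left to right, this step is a hetero-Diels-Alder reaction of a diene with a heterodienophile. Partner A is `CS[c:7]1[cH:1][cH:5][cH:2]o1`, which bears C1, C2, C5 and C7, and partner B is `[O:4]=[CH:8]CC(F)F`, which bears O4 and C8.

Reading the drawing, C7 carries the methylthio group and stands beside the ring oxygen, and C2 stands on the other side of that oxygen. C1 and C5 complete the ring. C8 is the aldehyde carbon, O4 is its oxygen, and a difluoroethyl chain hangs on C8. Two bonds form, C7-C8 and C2-O4. In the product the old ring oxygen bridges C7 and C2. There C1-C5 rises to a double bond, while C7-C1, C5-C2 and C8-O4 each drop to a single bond.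

The forecaster reasoned that a furan ring would give up its ring stabilisation only reluctantly, and that an aldehyde carbonyl without activation would be a poor reacting group. It expected the methylthio group to lift the frontier orbital of the ring slightly. It expected the difluoromethyl end to make the carbonyl somewhat more electrophilic. The forecaster concluded that the barrier should stay close to that of a plain furan with a simple aldehyde.

On the geometry, C7-C8 should be the longer of the two new bonds, since C7 carried the sulfur and was the heavier end. The forecaster argued that C2-O4 should be shorter, partly because carbon-oxygen bonds were shorter by nature. The forecaster concluded that the loss of ring stabilisation and an uphill reaction should make the transition state central.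

Now to the optimised structures. The reacting atoms form a ring of six atoms at the transition state, and the arrangement is exo. The carbon-carbon contact comes out with C7-C8 measuring 1.92 Å at the transition state. The forecast of 2.30 Å for C7-C8 proved 0.38 Å too long. Across the ring the optimised structure shows C2-O4 measuring 1.95 Å. The forecast of 2.05 Å for C2-O4 proved 0.10 Å too long, which counts as a hit. The product has C7-C8 measuring 1.58 Å at the product end of the path and C2-O4 measuring 1.45 Å.

By bond order is meant the Wiberg bond order in the IAO basis, by charge the IAO charge, at B3LYP-D3(BJ)/def2-SVP. The two new bonds stand at a C7-C8 bond order of 0.56 at the transition state and a C2-O4 bond order of 0.41. The old ring framework shows a C1-C5 bond order of 1.65, a C7-C1 bond order of 1.16 and a C5-C2 bond order of 1.21. The carbonyl has a C8-O4 bond order of 1.31. C7-C8 has made 62% of its change in bond order, and C2-O4 has made 45% of its change in bond order. On average the two forming bonds stand at 53% of their change in bond order, alongside a synchronicity of 0.85 at the transition state. The blind forecast that the transition state would be central holds: the transition state is central. Along the path the bonds change in one stage.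

The aldehyde atoms begin with 0.28 e on C8 at the reactant end of the path and -0.39 e on O4. The same two atoms then carry 0.11 e on C8 at the transition state and -0.49 e on O4. The ring termini begin with 0.01 e on C7 at the reactant end of the path and 0.03 e on C2. Those two then carry 0.05 e on C7 at the transition state and 0.18 e on C2. On the frontier orbitals, the gap from the HOMO of partner B to the LUMO of partner A at B3LYP-D3(BJ)/def2-SVP, 7.3 eV, is larger than the gap from the HOMO of partner A to the LUMO of partner B at B3LYP-D3(BJ)/def2-SVP, 4.7 eV.

Now the energy. What follows is electronic energy at ωB97M-V/def2-TZVP on geometries from B3LYP-D3(BJ)/def2-SVP in the gas phase, with each barrier counted from the separated molecules, wherever nothing else is named. Next comes the cost of reshaping the two molecules. The 34.2 kcal/mol of electronic energy to distort partner A, the 21.7 kcal/mol of electronic energy to distort partner B and the electronic interaction energy of -32.0 kcal/mol between them add up to the barrier of 23.9 kcal/mol in electronic energy above the separated molecules at B3LYP-D3(BJ)/def2-SVP in the gas phase. The step as a whole comes out at a reaction energy of -1.9 kcal/mol at ωB97M-V/def2-TZVP//B3LYP-D3(BJ)/def2-SVP in the gas phase, in electronic energy, between the separate, relaxed molecules of the two sides. For the climb itself the calculation settles on a 27.7 kcal/mol barrier at ωB97M-V/def2-TZVP//B3LYP-D3(BJ)/def2-SVP in the gas phase, in electronic energy, above the separated molecules. The blind forecast of 30.0 kcal/mol for the barrier in electronic energy above the separated molecules at ωB97M-V/def2-TZVP//B3LYP-D3(BJ)/def2-SVP in the gas phase proved 2.3 kcal/mol too high.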